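Two molecules meet in `[BH3-:3][NH3+:1].Fc1ccccc1[C:9](C1CC1)=[O:8]>>[BH2:3][NH2:1].Fc1ccccc1[C@H:9](C1CC1)[OH:8]`. C9 carries a cyclopropyl ring and a phenyl ring with fluorine on the ring carbon next to the point of attachment, and O8 is doubly bonded to C9. In the other partner B3 and N1 are joined, with H3 among the hydrogens on B3 and H1 among the hydrogens on N1; boron has a formal minus charge and nitrogen a formal plus charge. The step drawn here, read from left to right, is a transfer of two hydrogens from an amine borane to a carbonyl group. Reading the two sides of the drawing, the H3-C9 and H1-O8 bonds form, the B3-H3 and H1-N1 bonds break, and C9-O8 drops to a single bond.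

As a chemist handed a barrier for this step, I have three plain questions. How high is it? Which kind of energy is being quoted? Where does the count start? Barriers are counted from the separated molecules; unless something else is named they are given in electronic energy, in the gas phase, at ωB97M-V/def2-TZVP//B3LYP-D3(BJ)/def2-SVP. On that footing the calculation puts the step at a barrier of 6.8 kcal/mol in electronic energy above the separated molecules at ωB97M-V/def2-TZVP//B3LYP-D3(BJ)/def2-SVP in the gas phase.

What becomes of that figure as we move away from the bare electronic energy, one kind at a time? Zero-point energy comes in next, and the step stands at a barrier of 5.6 kcal/mol in electronic energy with zero-point energy above the separated molecules at ωB97M-V/def2-TZVP//B3LYP-D3(BJ)/def2-SVP in the gas phase. Enthalpy is the next kind, with a barrier of 4.7 kcal/mol in enthalpy above the separated molecules at ωB97M-V/def2-TZVP//B3LYP-D3(BJ)/def2-SVP in the gas phase. Free energy comes after that, and here the step shows a barrier of 17.3 kcal/mol in free energy (harmonic, 1 atm) above the separated molecules at ωB97M-V/def2-TZVP//B3LYP-D3(BJ)/def2-SVP in the gas phase. Handling the low modes differently gives a barrier of 17.7 kcal/mol in free energy (low modes after Grimme, 1 atm) above the separated molecules at ωB97M-V/def2-TZVP//B3LYP-D3(BJ)/def2-SVP in the gas phase. The standard state of a free energy is the reference condition at which each species is taken to be present, and for dissolved species that condition is a fixed concentration and not a fixed pressure. On that basis the harmonic treatment gives a barrier of 15.4 kcal/mol in free energy (harmonic, 1 M) above the separated molecules at ωB97M-V/def2-TZVP//B3LYP-D3(BJ)/def2-SVP in the gas phase. The Grimme treatment on the same basis comes to a barrier of 15.8 kcal/mol in free energy (low modes after Grimme, 1 M) above the separated molecules at ωB97M-V/def2-TZVP//B3LYP-D3(BJ)/def2-SVP in the gas phase.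

What happens if the count starts at the complex that the two partners form? That zero gives a barrier of 17.0 kcal/mol in electronic energy above the complex of the two partners at ωB97M-V/def2-TZVP//B3LYP-D3(BJ)/def2-SVP in the gas phase. In free energy, the same zero gives a barrier of 16.2 kcal/mol in free energy (low modes after Grimme, 1 atm) above the complex of the two partners at ωB97M-V/def2-TZVP//B3LYP-D3(BJ)/def2-SVP in the gas phase. Counted from the complex of the two partners the barrier in electronic energy at B3LYP-D3(BJ)/def2-SVP in the gas phase is 12.1 kcal/mol higher than counted from the separated molecules. The depth of the complex is no sharp number here: in a double-zeta basis close partners borrow each other's basis functions, and that lowers both the complex and the transition state by a few kcal/mol against the separated molecules.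

Where does the step lead? The right side of the drawing has `[BH2:3][NH2:1]` and `[OH:8][C@H:9](c1ccccc1F)C1CC1`, with the former H1 now on O8 and the former H3 now on C9. The path shows a -10.5 kcal/mol reaction energy in electronic energy between the minima at the two ends of the path at B3LYP-D3(BJ)/def2-SVP in the gas phase. The step ends with a -13.3 kcal/mol reaction energy in electronic energy between the minima at the two ends of the path at ωB97M-V/def2-TZVP//B3LYP-D3(BJ)/def2-SVP in the gas phase.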